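On seeing the structures the forecaster thought of a dipole and a triple bond. I write the step down as drawn: `COC(=O)[N-:6][N+:9](C)=[CH2:1].c1coc([C:8]#[CH:7])n1>>COC(=O)[N:6]1[N:9](C)[CH2:1][C:8](c2ncco2)=[CH:7]1`.

As drawn, from left to right, this step is a 1,3-dipolar cycloaddition of an azomethine imine to an alkyne.

Partner A is `[CH2:1]=[N+:9](C)[N-:6]C(=O)OC`, which bears C1, N6 and N9, and partner B is `[CH:7]#[C:8]c1ncco1`, which bears C7 and C8.

I read the drawing atom by atom. N6 bears the ester group and the formal negative charge. N9 bears the methyl group and the formal positive charge. C1 is the methylene end. C7 is the terminal alkyne carbon. C8 bears the oxazole ring. Two bonds form: C1-C8 and N6-C7. C1-N9 drops to a single bond, and C7-C8 drops from a triple to a double bond. The product carries a new five-membered ring.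

Now the forecaster's reasoning. The forecaster reasoned that the charge on N6 would be spread into the ester carbonyl. It reasoned that N6 would then be a moderate nucleophile. The forecaster judged C1 to be the electrophilic end. The oxazole ring should polarise the alkyne and put the larger orbital coefficient on C7. The forecaster expected the two new bonds to develop to a similar extent, with the nitrogen-carbon contact a little further along. The forecaster reasoned that carbon-carbon bonds would form from longer separations than nitrogen-carbon bonds. C1-C8 should then be the longer contact at the saddle point.

For the height, the forecaster judged the dipole to be reactive. The forecaster thought the alkyne would need only to bend. The dipole, already bent, should distort modestly. The ester group should exact a cost at the dipole's highest occupied level, while conjugation with the ring on the alkyne would compensate. The forecaster concluded with one figure for the barrier. The forecaster concluded that the transition state would lie early. It reasoned that the step would release a great deal of energy and that the forming bonds would still be long.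

Now I go to the calculation. It locates a saddle point with a single imaginary frequency of 338i cm-1. I start with the carbon-carbon contact and find C1-C8 measuring 2.27 Å at the transition state. The forecast of 2.30 Å for C1-C8 turned out 0.03 Å too long, which counts as a hit. I take the other new bond and find N6-C7 measuring 2.27 Å. The forecast of 2.25 Å for N6-C7 turned out 0.02 Å too short, which counts as a hit. Where do these two bonds end up? The path closes with C1-C8 measuring 1.51 Å at the product end of the path and N6-C7 measuring 1.39 Å.

Now I need bond orders. By bond order is meant the Wiberg bond order in the IAO basis, by charge the IAO charge, at B3LYP-D3(BJ)/def2-SVP. At the saddle point I find C1-C8 with a bond order of 0.28 at the transition state and N6-C7 with a bond order of 0.26. The old bonds come next. I find C1-N9 with a bond order of 1.44 and C8-C7 with a bond order of 2.46.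

How far has the step come? C1-C8 has made 27% of its change in bond order, and N6-C7 has made 22% of its change in bond order. The two forming bonds have made 25% of their change in bond order on average. The blind forecast that the transition state would be early holds: the saddle point is early.

I check the charge flow. Partner A has given up 0.10 e of charge at the transition state, and partner B has taken up 0.10 e of charge at the transition state. I compare the frontier orbitals. The gap from the HOMO of partner B to the LUMO of partner A at B3LYP-D3(BJ)/def2-SVP, 5.4 eV, is larger than the gap from the HOMO of partner A to the LUMO of partner B at B3LYP-D3(BJ)/def2-SVP, 4.9 eV.

Energy is what remains. Unless something else is named, barriers are counted from the separated molecules and given in electronic energy, in the gas phase, at ωB97M-V/def2-TZVP//B3LYP-D3(BJ)/def2-SVP. For the whole step the calculation has a -70.1 kcal/mol reaction energy in electronic energy between the separate, relaxed molecules of the two sides at ωB97M-V/def2-TZVP//B3LYP-D3(BJ)/def2-SVP in the gas phase. I finish with the climb. On the geometries optimised at B3LYP-D3(BJ)/def2-SVP, the saddle point's and those of the minima on both sides, the barrier in electronic energy above the separated molecules in the gas phase comes to 3.1 kcal/mol at M06-2X/6-311+G(d,p), 6.2 kcal/mol at ωB97X-D/def2-TZVP and 3.8 kcal/mol at ωB97M-V/def2-TZVP. The blind forecast of 14.0 kcal/mol for the barrier in electronic energy above the separated molecules at ωB97M-V/def2-TZVP//B3LYP-D3(BJ)/def2-SVP in the gas phase turned out 10.2 kcal/mol too high.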